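The forecaster could see the two structures, the bonds that change, the level, the medium and what was asked. It could see no number of the calculation.

What do the structures offer? Partner A is `C=[C:5]=[CH:7][CH2:1]N`, which bears C1, C5, H1 and C7, and partner B is `[CH2:8]=[NH:9]`, which bears C8 and N9. In partner A an amino group and H1 stand on C1, and C1 is joined to C7. C7 is doubly bonded to C5, and C5 is doubly bonded to a methylene end. Partner B holds a carbon-nitrogen double bond between C8 and N9. C8-C5 forms and N9-H1 forms, while C1-H1 breaks. C5-C7 drops to a single bond, C7-C1 rises to a double bond and C8-N9 drops to a single bond. The reacting atoms form a ring of six atoms at the transition state.

What should such a step cost? The forecaster reasoned that this was an ene reaction, with the allene as the ene component and the imine as the enophile. It expected the step to be comparatively easy for that kind of reaction. The forecaster reasoned that passing from cumulated double bonds to a conjugated diene would help. The forecaster thought that the amino group on C1 should weaken C1-H1 and, mistakenly, that it should enrich the allene in electrons; in fact the saturated C1 keeps the amino group out of conjugation with the allene. The imine nitrogen was thought to be a good acceptor for the migrating hydrogen. The forecaster concluded that the barrier should fall below that of a simple alkene with a simple enophile.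

What should the transition state look like? The forecaster expected the hydrogen to be caught partway in its transfer, with C1-H1 stretched and N9-H1 still longer than its final value. The forecaster judged that the energy released should place the transition state around the middle of the path.

How high is the climb? What follows is electronic energy at ωB97M-V/def2-TZVP on geometries from B3LYP-D3(BJ)/def2-SVP in the gas phase wherever nothing else is named, with each barrier counted from the complex of the two partners. In the calculation, keeping the structures of the saddle point and of the minima on both sides as B3LYP-D3(BJ)/def2-SVP gave them, the barrier in electronic energy above the complex of the two partners in the gas phase is 28.0 kcal/mol at B3LYP-D3(BJ)/def2-SVP, 32.1 kcal/mol at M06-2X/def2-TZVP and 33.7 kcal/mol at ωB97M-V/def2-TZVP. The blind forecast of 18.0 kcal/mol for the barrier in electronic energy above the complex of the two partners at ωB97M-V/def2-TZVP//B3LYP-D3(BJ)/def2-SVP in the gas phase came out 15.7 kcal/mol too low. The same path ends with a reaction energy in electronic energy between the minima at the two ends of the path at ωB97M-V/def2-TZVP//B3LYP-D3(BJ)/def2-SVP in the gas phase that comes to -37.7 kcal/mol.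

What does the climb consist of? The electronic distortion energy of partner A at B3LYP-D3(BJ)/def2-SVP in the gas phase, 33.8 kcal/mol, is larger than that of partner B, 5.8 kcal/mol. Opposite that cost stands an electronic interaction energy of -18.8 kcal/mol between the two distorted partners at the transition state at B3LYP-D3(BJ)/def2-SVP in the gas phase. The frontier orbitals come next: the gap from the HOMO of partner A to the LUMO of partner B at B3LYP-D3(BJ)/def2-SVP, 5.9 eV, is smaller than the gap from the HOMO of partner B to the LUMO of partner A at B3LYP-D3(BJ)/def2-SVP, 7.6 eV.

Where is the migrating hydrogen at the saddle point? On the side it leaves, the optimised structures have a C1-H1 distance of 1.11 Å at the reactant end of the path and a C1-H1 distance of 1.33 Å at the transition state. The forecast of 1.32 Å for C1-H1 came out 0.01 Å too short, which counts as a hit. On the side that receives it, the saddle point has an N9-H1 distance of 1.36 Å, set against an N9-H1 distance of 1.02 Å at the product end of the path. The blind forecast of 1.35 Å for N9-H1 at the transition state came out 0.01 Å too short, which counts as a hit.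

And the link between the two carbon skeletons? The computed structures place it at a C8-C5 distance of 2.20 Å, with a C8-C5 distance of 1.52 Å at the product end of the path.

What does the transition state look like as a whole? The path runs in one stage, and by bond order is meant the Wiberg bond order in the IAO basis, by charge the IAO charge, at B3LYP-D3(BJ)/def2-SVP. C8-C5 has made 35% of its change in bond order at the transition state, N9-H1 has made 44% of its change in bond order and C1-H1 has made 49% of its change in bond order. The three bonds that stay in place carry a bond order of 1.53 for C5-C7, a bond order of 1.26 for C7-C1 and a bond order of 1.55 for C8-N9. On average the three forming and breaking bonds stand at 43% of their change in bond order, with a synchronicity of 0.91 at the transition state. The blind forecast that the transition state would be central holds: the transition state is central.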